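Let us start from what is on the board: `CC[C:4]#[N+:9][CH2-:2].C[C:6]#[C:5]C=O>>CC[C:4]1=[N:9][CH2:2][C:5](C=O)=[C:6]1C`. On the left, C4 carries an ethyl group and is joined to N9. N9 bears the formal positive charge, and its other neighbour, the methylene end C2, bears the formal negative one. In the other molecule, C5 carries the formyl group and C6 carries a methyl group. Two bonds form, C4-C6 and C2-C5. The product contains a five-membered ring.

The step drawn here, read from left to right, is a 1,3-dipolar cycloaddition of a nitrile ylide to an alkyne.

Now we have our questions. How high is the saddle point of this step? Which kind of energy do we quote when we say "the barrier", and from which starting point do we count it? We need a convention before any number goes up. Unless something else is named, an energy here is an electronic energy at ωB97M-V/def2-TZVP on geometries from B3LYP-D3(BJ)/def2-SVP in the gas phase and a barrier is counted from the separated molecules.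

We begin with the bare electronic energy, and here the calculation gives the step a barrier that comes to 2.3 kcal/mol in electronic energy above the separated molecules at ωB97M-V/def2-TZVP//B3LYP-D3(BJ)/def2-SVP in the gas phase. Let us walk through the kinds of energy in turn. The next line on our board is a barrier that comes to 3.5 kcal/mol in electronic energy with zero-point energy above the separated molecules at ωB97M-V/def2-TZVP//B3LYP-D3(BJ)/def2-SVP in the gas phase. Then comes a barrier that comes to 3.0 kcal/mol in enthalpy above the separated molecules at ωB97M-V/def2-TZVP//B3LYP-D3(BJ)/def2-SVP in the gas phase.

Now comes the quantity of activation that enters the rate constant of transition state theory: the difference between the saddle point and the reactants in their standard state at a given temperature. We write down a barrier that comes to 16.0 kcal/mol in free energy (harmonic, 1 atm) above the separated molecules at ωB97M-V/def2-TZVP//B3LYP-D3(BJ)/def2-SVP in the gas phase. Another treatment of the low modes brings us to a barrier that comes to 16.3 kcal/mol in free energy (low modes after Grimme, 1 atm) above the separated molecules at ωB97M-V/def2-TZVP//B3LYP-D3(BJ)/def2-SVP in the gas phase. Next we turn to the standard state, where the calculation has a barrier that comes to 14.1 kcal/mol in free energy (harmonic, 1 M) above the separated molecules at ωB97M-V/def2-TZVP//B3LYP-D3(BJ)/def2-SVP in the gas phase. With both of these choices made, our line becomes a barrier that comes to 14.4 kcal/mol in free energy (low modes after Grimme, 1 M) above the separated molecules at ωB97M-V/def2-TZVP//B3LYP-D3(BJ)/def2-SVP in the gas phase.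

Until now, each count has begun at the separated molecules. Where else can we begin? The two partners also form a complex, and that minimum at the reactant end of the path is a starting point of its own. From it we write a barrier that comes to 6.3 kcal/mol in electronic energy above the complex of the two partners at ωB97M-V/def2-TZVP//B3LYP-D3(BJ)/def2-SVP in the gas phase. Its free-energy counterpart is a barrier that comes to 9.9 kcal/mol in free energy (harmonic, 1 M) above the complex of the two partners at ωB97M-V/def2-TZVP//B3LYP-D3(BJ)/def2-SVP in the gas phase. How far apart do the two starting points lie? Counted from the complex of the two partners the barrier in electronic energy at B3LYP-D3(BJ)/def2-SVP in the gas phase is 5.4 kcal/mol higher than counted from the separated molecules. Keep basis-set superposition in mind: with a double-zeta basis, partners that sit close use each other's basis functions, so the complex and the saddle point both come out a few kcal/mol too low relative to the separated molecules.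

Where does the step lead? The calculation finds a reaction energy of -91.2 kcal/mol in electronic energy between the minima at the two ends of the path at B3LYP-D3(BJ)/def2-SVP in the gas phase. The step shows a reaction energy of -95.6 kcal/mol in electronic energy between the minima at the two ends of the path at ωB97M-V/def2-TZVP//B3LYP-D3(BJ)/def2-SVP in the gas phase.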